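Question: how high is the barrier of the step `COC(=O)[C:3]1=[C:8](OC(C)=O)[C@H:4]2O[C@@H:5]1[CH:6]=[CH:7]2>>COC(=O)[c:3]1[c:8](OC(C)=O)[cH:4]o[cH:5]1.[CH:7]#[CH:6]`, and how does that figure change with the point of reference, the level and the medium?

Answer: the ester group sits on C3 and the acetoxy group on C8, and these two atoms share the double bond of the reactant. C3 is joined to the bridgehead C5, and C8 is joined to the bridgehead C4. An oxygen atom links C4 and C5. C6 and C7 carry hydrogen alone, and the bonds that break are C4-C7 and C5-C6. C3, C8, C4, C5 and the bridging oxygen stay together as `COC(=O)c1cocc1OC(C)=O`, while C6 and C7 leave as `C#C`.

The step drawn here, read from left to right, is a retro-Diels-Alder loss of an alkyne from a 7-oxanorbornadiene to a furan.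

From the structures one would expect the formation of the furan ring to be the driving force. The forecaster argued that the ester and acetoxy groups would add some stabilisation to the product through conjugation with the new ring. It reasoned that the cost of forming the alkyne would stand against that gain. The forecaster concluded that the gain should not fully repay two sigma bonds traded for two extra pi bonds, and it expected the fragmentation to be uphill in electronic energy. The forecaster pictured a synchronous saddle point with both breaking bonds stretched and the furan ring not yet formed, and it expected the barrier to sit well above the products. The two substituents should help little there, in the forecaster's view, since their carbons were assumed to keep their bonding, an assumption that is right for their sigma bonds but wrong for their pi bonding, which shifts as the furan forms.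

Now the figures. Energies are given in electronic energy at ωB97M-V/def2-TZVP//B3LYP-D3(BJ)/def2-SVP in the gas phase, unless something else is named, and a barrier is counted from the reactant at its lowest located minimum.

For this fragmentation, the calculation gives a barrier in electronic energy above the reactant at its lowest located minimum at ωB97M-V/def2-TZVP//B3LYP-D3(BJ)/def2-SVP in the gas phase that comes to 43.5 kcal/mol. The blind forecast of 31.0 kcal/mol for the barrier in electronic energy above the reactant at its lowest located minimum at ωB97M-V/def2-TZVP//B3LYP-D3(BJ)/def2-SVP in the gas phase lies 12.5 kcal/mol under the calculated value.

The first variable is the starting point of the count. The minimum at the reactant end of the path is a starting point of its own, and from there the step has a barrier in electronic energy above the minimum at the reactant end of the path at ωB97M-V/def2-TZVP//B3LYP-D3(BJ)/def2-SVP in the gas phase that comes to 43.4 kcal/mol.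

The second variable is the level of theory. The barrier in electronic energy above the reactant at its lowest located minimum in the gas phase, always with the saddle point and the minima on both sides as optimised at B3LYP-D3(BJ)/def2-SVP, comes to 38.5 kcal/mol at B3LYP-D3(BJ)/def2-SVP, 37.1 kcal/mol at B3LYP-D3(BJ)/def2-TZVP, 44.2 kcal/mol at ωB97X-D/def2-TZVP and 43.5 kcal/mol at ωB97M-V/def2-TZVP. In the first comparison, in electronic energy in the gas phase, the change from B3LYP-D3(BJ)/def2-SVP to B3LYP-D3(BJ)/def2-TZVP//B3LYP-D3(BJ)/def2-SVP lowers the barrier, counted from the reactant at its lowest located minimum, by 1.4 kcal/mol. In the second, in electronic energy in the gas phase, the change from B3LYP-D3(BJ)/def2-SVP to ωB97X-D/def2-TZVP//B3LYP-D3(BJ)/def2-SVP raises the barrier, counted from the reactant at its lowest located minimum, by 5.7 kcal/mol.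

The medium comes last. Going from the gas phase to a conductor-like polarizable continuum model of acetonitrile at B3LYP-D3(BJ)/def2-SVP, in electronic energy, moves the barrier, counted from the reactant at its lowest located minimum, by 0.6 kcal/mol, which counts as about the same, and going from the gas phase to the SMD (solvation model based on density) continuum model of acetonitrile at B3LYP-D3(BJ)/def2-SVP, in electronic energy, raises the barrier, counted from the reactant at its lowest located minimum, by 1.7 kcal/mol. Two further shifts belong here: going from the gas phase to a conductor-like polarizable continuum model of toluene at B3LYP-D3(BJ)/def2-SVP, in electronic energy, moves the barrier, counted from the reactant at its lowest located minimum, by 0.3 kcal/mol, which counts as about the same, and going from the gas phase to the SMD (solvation model based on density) continuum model of toluene at B3LYP-D3(BJ)/def2-SVP, in electronic energy, raises the barrier, counted from the reactant at its lowest located minimum, by 1.7 kcal/mol.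

There remains the place where the step leads. The step ends with a 15.8 kcal/mol reaction energy in electronic energy between the minima at the two ends of the path at ωB97M-V/def2-TZVP//B3LYP-D3(BJ)/def2-SVP in the gas phase. The same path shows an 11.9 kcal/mol reaction energy in electronic energy between the minima at the two ends of the path at B3LYP-D3(BJ)/def2-SVP in the gas phase. The step also carries a 19.3 kcal/mol reaction energy in electronic energy between the separate, relaxed molecules of the two sides at ωB97M-V/def2-TZVP//B3LYP-D3(BJ)/def2-SVP in the gas phase. The blind forecast of 10.0 kcal/mol for the reaction energy in electronic energy between the separate, relaxed molecules of the two sides at ωB97M-V/def2-TZVP//B3LYP-D3(BJ)/def2-SVP in the gas phase lies 9.3 kcal/mol under the calculated value.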